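In `CCC[C:11]1=[CH:8][CH2:10][CH:4]=[C:1](C)[CH2:7]1>>CCC[c:11]1[cH:8][cH:10][cH:4][c:1](C)[cH:7]1.[H][H]` the reacting carbon C7 stands between C11, which carries the propyl group, and C1, which carries the methyl group, while the reacting carbon C10 stands between C8 and C4, each of which carries one hydrogen and no other group. On the left stands the diene `CCC[C:11]1=[CH:8][CH2:10][CH:4]=[C:1](C)[CH2:7]1`; on the right stand the arene `CCC[c:11]1[cH:8][cH:10][cH:4][c:1](C)[cH:7]1` and dihydrogen `[H][H]`. The step drawn here, read from left to right, is a loss of dihydrogen from a cyclohexa-1,4-diene to an arene. The two ring double bonds of the diene are C8-C11 and C1-C4. C7 and C10 lie across the ring from each other, and each is a methylene carbon with two hydrogens, of which the ones that leave are called H7 on C7 and H10 on C10. Two bonds break: H10-C10 and C7-H7. One bond forms, H10-H7, and it joins the two named hydrogens into the dihydrogen molecule on the right. The arene carries one hydrogen on each of C7, C8, C10 and C4. C10-C8, C10-C4, C11-C7 and C7-C1, drawn single in the diene, gain double-bond character in the arene ring. C8-C11 and C1-C4, drawn double in the diene, are drawn as arene ring bonds on the right. Both levels are run on one set of geometries, from B3LYP-D3(BJ)/def2-SVP; by reaction energy is meant the difference between the separate, relaxed molecules of the two sides; the energies are electronic, in the gas phase. For this step the calculation gives a reaction energy of 0.1 kcal/mol at B3LYP-D3(BJ)/def2-SVP and of -1.9 kcal/mol at B3LYP-D3(BJ)/def2-TZVP; that is a shift of -2.0 kcal/mol; the two levels give the reaction energy opposite signs. Within the class, over 117 counted steps, the shift has its median at -1.9 kcal/mol; -2.1 kcal/mol to -1.6 kcal/mol holds eight of ten; this step is among those counted and lies inside that span. With a further step of this class in hand, the reaction energy at B3LYP-D3(BJ)/def2-TZVP is estimated as the one at B3LYP-D3(BJ)/def2-SVP less 1.9 kcal/mol, usually to within 0.3 kcal/mol (how far the span above reaches from its median); what the margin covers is the shift's spread among the counted steps, not the error of either level. On this step: 0.1 kcal/mol less 1.9 kcal/mol gives -1.8 kcal/mol, where B3LYP-D3(BJ)/def2-TZVP gives -1.9 kcal/mol, a gap of 0.1 kcal/mol, inside the margin.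

How often such an estimate holds was counted on some computed cases of the class; for further cases it may hold less often.

This step's reaction energy is better taken from ωB97M-V/def2-TZVP, which on the same geometries gives +2.7 kcal/mol. In electronic energy the step is therefore uphill, not downhill.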